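`C[N:9]=[N+:2]=[N-:1].CC[C:7](C)=[CH2:4]`

Two bonds have to be made here: N9-C7 forms and N1-C4 forms, and nothing in the drawing has to break. The partners are the azide `C[N:9]=[N+:2]=[N-:1]` and the alkene `CC[C:7](C)=[CH2:4]`. N9 carries a methyl group and N1 is the terminal nitrogen of the azide. C7 carries a methyl and an ethyl group, while C4 is the methylene end of the alkene. Joining the ends as labelled gives `CC[C@:7]1(C)[N:9](C)[N:2]=[N:1][CH2:4]1`, a ring of five atoms as drawn. In that drawing C7-C4 drops to a single bond, and N9-N2 drops to a single bond too. At the saddle point the reacting atoms form a ring of five atoms.

What must be fixed before any energy can be quoted? The convention: unless something else is named, an energy here is an electronic energy at B3LYP-D3(BJ)/def2-SVP in the gas phase, and a barrier is counted from the separated molecules. All structures, the saddle point and the minima on both sides, were optimised at that level, and every other level is a single point on them.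

How high is the climb at the geometry's own level? The optimised structures yield a barrier of 14.6 kcal/mol in electronic energy above the separated molecules at B3LYP-D3(BJ)/def2-SVP in the gas phase. And what does ring closure return? The answer is a -28.3 kcal/mol reaction energy in electronic energy between the separate, relaxed molecules of the two sides at B3LYP-D3(BJ)/def2-SVP in the gas phase.

A sceptic asks next how far that number depends on the level named with it. Keep the basis set and change the functional: the single points give a barrier of 14.7 kcal/mol in electronic energy above the separated molecules at PBE0-D3(BJ)/def2-SVP//B3LYP-D3(BJ)/def2-SVP in the gas phase. Set against the starting level, in electronic energy in the gas phase, the change from B3LYP-D3(BJ)/def2-SVP to PBE0-D3(BJ)/def2-SVP//B3LYP-D3(BJ)/def2-SVP moves the barrier, counted from the separated molecules, by 0.1 kcal/mol, which counts as about the same. The reaction energy there is a -36.0 kcal/mol reaction energy in electronic energy between the separate, relaxed molecules of the two sides at PBE0-D3(BJ)/def2-SVP//B3LYP-D3(BJ)/def2-SVP in the gas phase.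

What comes of the same functional with the triple-zeta basis set? In electronic energy in the gas phase, the change from B3LYP-D3(BJ)/def2-SVP to PBE0-D3(BJ)/def2-TZVP//B3LYP-D3(BJ)/def2-SVP raises the barrier, counted from the separated molecules, by 3.6 kcal/mol. The energy of reaction comes out as a -30.5 kcal/mol reaction energy in electronic energy between the separate, relaxed molecules of the two sides at PBE0-D3(BJ)/def2-TZVP//B3LYP-D3(BJ)/def2-SVP in the gas phase.

A third functional with the basis set of the geometry is next. In electronic energy in the gas phase, the change from B3LYP-D3(BJ)/def2-SVP to ωB97X-D/def2-SVP//B3LYP-D3(BJ)/def2-SVP raises the barrier, counted from the separated molecules, by 3.9 kcal/mol.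

Two levels remain, sharing one functional and differing in basis set. One of them has a barrier of 19.8 kcal/mol in electronic energy above the separated molecules at M06-2X/6-311+G(d,p)//B3LYP-D3(BJ)/def2-SVP in the gas phase. Against the geometry's own level, in electronic energy in the gas phase, the change from B3LYP-D3(BJ)/def2-SVP to M06-2X/6-311+G(d,p)//B3LYP-D3(BJ)/def2-SVP raises the barrier, counted from the separated molecules, by 5.2 kcal/mol. The other has a barrier of 23.4 kcal/mol in electronic energy above the separated molecules at M06-2X/def2-TZVP//B3LYP-D3(BJ)/def2-SVP in the gas phase. How far is that from the starting number? In electronic energy in the gas phase, the change from B3LYP-D3(BJ)/def2-SVP to M06-2X/def2-TZVP//B3LYP-D3(BJ)/def2-SVP raises the barrier, counted from the separated molecules, by 8.9 kcal/mol.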